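`[Cl:4][C:7][Cl:8].FC(F)(F)C[C:3]#[CH:1]`

Two chlorine atoms, Cl4 and Cl8, are the sole substituents on C7 in `[Cl:4][C:7][Cl:8]`. The partner on the left of the arrow is `FC(F)(F)C[C:3]#[CH:1]`, a terminal alkyne whose two triply bonded carbons differ as drawn: C1 bears one hydrogen, and C3 bears a methylene group. The trifluoromethyl group hangs on that methylene carbon, which places one carbon between it and C3 and keeps it off the reacting atoms. The right of the arrow holds one molecule, `FC(F)(F)C[C:3]1=[CH:1][C@:7]1([Cl:4])[Cl:8]`. As drawn, from left to right, this step is an addition of a singlet carbene to an alkyne (a cyclopropene forms). Every atom of the two molecules on the left stands in this product, and the drawing shows no bond as gone. Two new bonds appear, and both start from C7: C7-C1 reaches the carbon that bears hydrogen, and C7-C3 reaches the carbon that bears the methylene group. C7 has two neighbours in the left-hand drawing and four in the right-hand one. C1-C3 is drawn triple on the left and double on the right. The product contains a three-membered ring made up entirely of carbon atoms, with one double bond in it.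

One set of geometries, optimised at B3LYP-D3(BJ)/def2-SVP, serves both levels; the energies are electronic, in the gas phase; by reaction energy is meant the difference between the separate, relaxed molecules of the two sides. This step's reaction energy reads -71.7 kcal/mol at B3LYP-D3(BJ)/def2-SVP and -63.8 kcal/mol at B3LYP-D3(BJ)/def2-TZVP, a shift of +7.9 kcal/mol. For this class (239 counted steps), the median shift is +8.1 kcal/mol, with eight of ten between +6.8 kcal/mol and +9.2 kcal/mol; among those counted, this step lies inside that span. As to a further step of the class, add 8.1 kcal/mol to its reaction energy at B3LYP-D3(BJ)/def2-SVP to estimate the one at B3LYP-D3(BJ)/def2-TZVP, give or take 1.3 kcal/mol (how far the span above reaches from its median); what the margin covers is the shift's spread among the counted steps, not the error of either level. Worked on this step, -71.7 kcal/mol plus 8.1 kcal/mol makes -63.6 kcal/mol, where B3LYP-D3(BJ)/def2-TZVP gives -63.8 kcal/mol, a gap of 0.2 kcal/mol, inside the margin.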